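Which groups sit on the reacting atoms of `C1C[C:9]([CH:7]=[CH2:8])=[CH:6]C1.CC(=O)[C:4]#[CH:1]>>CC(=O)[C:4]1=[CH:1][C@H:6]2CCC[C:9]2=[CH:7][CH2:8]1`? C4 carries the acetyl group, and C1, its partner in the triple bond, carries one hydrogen. C8 is a methylene end, joined to C7, and these two make up the vinyl group on C9. C9 and C6 are the double-bonded pair of a five-membered ring, and C6 bears one hydrogen.

Which bonds have to change? C8-C4 forms and C6-C1 forms, and a new six-membered ring closes through them. C7-C9 rises to a double bond. C8-C7 drops to a single bond, and C9-C6 drops to a single bond. C4-C1 is drawn triple on the left and double on the right.

The step drawn here, read from left to right, is a Diels-Alder reaction with an alkyne as the dienophile.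

Turning an acyl group about its bond to the alkyne carbon can give more than one saddle point, and only one of them is given here, so its barrier is not shown to be the lowest; in a check of twelve reactions of ester and ketone alkynes (b3lyp-d3bj with def2-svp, three starts each, one group turned) two or three were found, the next about as high as the lowest on ten.

What should one expect before any energy is known? The forecaster reasoned, mistakenly, that the ring would keep the diene near its reactive arrangement at little cost; in fact C7-C9 lies outside the ring, so the vinyl group is free to turn. It expected the ketone on C4 to lower the alkyne's empty orbital, and that should push the barrier down. The forecaster judged alkynes somewhat less reactive than comparable alkenes. The forecaster reasoned that two pi bonds would be traded for two sigma bonds. It expected an alkyne partner to give a step more downhill than an alkene partner, and it thought the product would keep the enone conjugation.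

How high, then, is the saddle point, and what does the figure count from? Unless something else is named, barriers are counted from the separated molecules and given in electronic energy, in the gas phase, at ωB97M-V/def2-TZVP//B3LYP-D3(BJ)/def2-SVP. The calculation arrives at a barrier that comes to 16.4 kcal/mol in electronic energy above the separated molecules at ωB97M-V/def2-TZVP//B3LYP-D3(BJ)/def2-SVP in the gas phase. The blind forecast of 21.0 kcal/mol for the barrier in electronic energy above the separated molecules at ωB97M-V/def2-TZVP//B3LYP-D3(BJ)/def2-SVP in the gas phase came out 4.6 kcal/mol too high.

But what kind of energy is that figure? Zero-point energy brings a barrier that comes to 17.5 kcal/mol in electronic energy with zero-point energy above the separated molecules at ωB97M-V/def2-TZVP//B3LYP-D3(BJ)/def2-SVP in the gas phase. Enthalpy brings a barrier that comes to 16.9 kcal/mol in enthalpy above the separated molecules at ωB97M-V/def2-TZVP//B3LYP-D3(BJ)/def2-SVP in the gas phase. Free energy brings a barrier that comes to 30.4 kcal/mol in free energy (harmonic, 1 atm) above the separated molecules at ωB97M-V/def2-TZVP//B3LYP-D3(BJ)/def2-SVP in the gas phase. Going from electronic energy to free energy (harmonic, 1 atm) at B3LYP-D3(BJ)/def2-SVP in the gas phase raises the barrier, counted from the separated molecules, by 14.0 kcal/mol. A separate treatment of the low modes leaves a barrier that comes to 31.1 kcal/mol in free energy (low modes after Grimme, 1 atm) above the separated molecules at ωB97M-V/def2-TZVP//B3LYP-D3(BJ)/def2-SVP in the gas phase.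

What reference do those free energies assume? A standard state names the reference at which each species' free energy is counted: for dissolved molecules that is a fixed concentration, the molar one, and for a gas a fixed pressure, the atmosphere. Changing that reference brings a barrier that comes to 28.5 kcal/mol in free energy (harmonic, 1 M) above the separated molecules at ωB97M-V/def2-TZVP//B3LYP-D3(BJ)/def2-SVP in the gas phase. The low-mode version of the same count is a barrier that comes to 29.2 kcal/mol in free energy (low modes after Grimme, 1 M) above the separated molecules at ωB97M-V/def2-TZVP//B3LYP-D3(BJ)/def2-SVP in the gas phase.

Which number does each method return for the same structures? Keeping the structures of the saddle point and of the minima on both sides as B3LYP-D3(BJ)/def2-SVP gave them, the barrier in electronic energy above the separated molecules in the gas phase is 9.9 kcal/mol at B3LYP-D3(BJ)/def2-SVP, 17.5 kcal/mol at B3LYP/6-31G(d), 8.8 kcal/mol at B3LYP-D3(BJ)/6-31G(d), 15.7 kcal/mol at ωB97X-D/6-311+G(d,p) and 16.4 kcal/mol at ωB97M-V/def2-TZVP. Going from B3LYP-D3(BJ)/def2-SVP to B3LYP/6-31G(d)//B3LYP-D3(BJ)/def2-SVP, in electronic energy in the gas phase, raises the barrier, counted from the separated molecules, by 7.6 kcal/mol. In the same comparison, going from B3LYP-D3(BJ)/def2-SVP to B3LYP-D3(BJ)/6-31G(d)//B3LYP-D3(BJ)/def2-SVP, in electronic energy in the gas phase, lowers the barrier, counted from the separated molecules, by 1.1 kcal/mol, and going from B3LYP-D3(BJ)/def2-SVP to ωB97X-D/6-311+G(d,p)//B3LYP-D3(BJ)/def2-SVP, in electronic energy in the gas phase, raises the barrier, counted from the separated molecules, by 5.8 kcal/mol.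

What does a surrounding continuum do to the saddle point? Going from the gas phase to a conductor-like polarizable continuum model of acetonitrile at B3LYP-D3(BJ)/def2-SVP, in electronic energy, moves the barrier, counted from the separated molecules, by 0.2 kcal/mol: the two values count as about the same, and going from the gas phase to the SMD (solvation model based on density) continuum model of acetonitrile at B3LYP-D3(BJ)/def2-SVP, in electronic energy, moves the barrier, counted from the separated molecules, by 0.1 kcal/mol: the two values count as about the same. For the other solvent, going from the gas phase to a conductor-like polarizable continuum model of toluene at B3LYP-D3(BJ)/def2-SVP, in electronic energy, moves the barrier, counted from the separated molecules, by 0.1 kcal/mol: the two values count as about the same, and going from the gas phase to the SMD (solvation model based on density) continuum model of toluene at B3LYP-D3(BJ)/def2-SVP, in electronic energy, moves the barrier, counted from the separated molecules, by 0.3 kcal/mol: the two values count as about the same.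

Where does the step lead? The calculation has a reaction energy of -65.7 kcal/mol in electronic energy between the separate, relaxed molecules of the two sides at ωB97M-V/def2-TZVP//B3LYP-D3(BJ)/def2-SVP in the gas phase. It also has a reaction energy of -62.6 kcal/mol in electronic energy between the minima at the two ends of the path at ωB97M-V/def2-TZVP//B3LYP-D3(BJ)/def2-SVP in the gas phase. The geometry's own method gives a reaction energy of -64.4 kcal/mol in electronic energy between the minima at the two ends of the path at B3LYP-D3(BJ)/def2-SVP in the gas phase. The blind forecast of -45.0 kcal/mol for the reaction energy in electronic energy between the separate, relaxed molecules of the two sides at ωB97M-V/def2-TZVP//B3LYP-D3(BJ)/def2-SVP in the gas phase came out 20.7 kcal/mol too high.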